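Which bonds change in `C[S@:4](=O)[O:2][CH2:8][C:6]([N+](=O)[O-])=[CH2:1]>>C[S@@:4](=O)([CH2:1][C:6]([N+](=O)[O-])=[CH2:8])=[O:2]`, and what can I take from its barrier for a further step?

C1-S4 has to be made and C8-O2 has to be broken. As drawn, from left to right, this step is a [2,3] rearrangement of an allyl sulfinate to an allyl sulfone.

Let us read the two molecules atom by atom. In the reactant, S4 carries a methyl group, a doubly bonded oxygen and the singly bonded O2, and O2 links S4 to the methylene carbon C8. C8 is bonded to C6, which bears the nitro group and a double bond to the terminal methylene carbon C1. In the product, C1 is a methylene carbon bonded to S4, and S4 carries four groups: the methyl group, C1 and two doubly bonded oxygens, one of them O2. C1-C6 drops to a single bond, C6-C8 rises to a double bond, and O2-S4 rises to a double bond. C8 is now the terminal methylene carbon of the alkene. At the saddle point the reacting atoms C1, C6, C8, O2 and S4 form a ring of five atoms.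

Every barrier is taken from the reactant at its lowest located minimum; barriers are told in electronic energy, at B3LYP-D3(BJ)/def2-SVP; the structures are the gas-phase ones throughout, and a solvent model is laid on them in single-point calculations. This step has a barrier of 32.1 kcal/mol in the gas phase and one of 28.9 kcal/mol in a conductor-like polarizable continuum model of acetonitrile, and the shift is -3.2 kcal/mol. Among the steps counted for the class, 96 in all, a median shift of -3.2 kcal/mol is found, and a span of -4.4 kcal/mol to -2.5 kcal/mol for eight of ten; this step belongs to those counted and lies within that span. When a further step of the class is taken up, its barrier in the gas phase less 3.2 kcal/mol stands for the one in the conductor-like model of acetonitrile, the margin being 1.2 kcal/mol, the span's greatest distance from the median; no error of a continuum model is in that margin, only the spread of the shift. For the step at hand, 32.1 kcal/mol less 3.2 kcal/mol gives 28.9 kcal/mol, the very value computed in the conductor-like model of acetonitrile, to the tenth; the barrier in the gas phase, left as it is, lies 3.2 kcal/mol from the value computed in the conductor-like model of acetonitrile.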